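`CO/[CH:8]=[CH:7]/[CH:1]=[CH:2]/C.FC(F)(F)[CH:4]=[O:3]>>CO[C@H:8]1[CH:7]=[CH:1][C@@H:2](C)[C@@H:4](C(F)(F)F)[O:3]1`

`CO/[CH:8]=[CH:7]/[CH:1]=[CH:2]/C.C[CH:4]=[O:3]>>CO[C@@H:8]1[CH:7]=[CH:1][C@H:2](C)[C@H:4](C)[O:3]1`

The two reactions shown share their class: either one, taken from left to right as drawn, is a hetero-Diels-Alder reaction of a diene with a heterodienophile.

In the trifluoromethyl member and the methyl member alike, the left-hand side holds one diene, `C/[CH:2]=[CH:1]/[CH:7]=[CH:8]/OC`, a chain of C8, C7, C1 and C2 with a methoxy group on C8 and a methyl group on C2. Beside it stands a carbonyl partner: `[O:3]=[CH:4]C(F)(F)F` in the trifluoromethyl member, `C[CH:4]=[O:3]` in the methyl member, each with a double bond between C4 and O3. The right-hand side is a single molecule, `CO[C@H:8]1[CH:7]=[CH:1][C@@H:2](C)[C@@H:4](C(F)(F)F)[O:3]1` in the trifluoromethyl member and `CO[C@@H:8]1[CH:7]=[CH:1][C@H:2](C)[C@H:4](C)[O:3]1` in the methyl member, built on a six-membered ring of O3, C8, C7, C1, C2 and C4. Two bonds stand there that the left-hand side lacks: C2-C4 and C8-O3 are new bonds in both members. The double bonds of the left-hand side are gone: C7-C8, C2-C1 and C4-O3 each drop to a single bond, and C1-C7 rises to a double bond. The one group that is changed stands on C4: a trifluoromethyl group in the trifluoromethyl member, a methyl group in the methyl member. On the left-hand side it sits on the carbonyl carbon; on the right-hand side it sits on the same atom, now a ring carbon bonded to C2 and O3. C4 is itself an atom whose bonds change.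

Lower means more negative or less positive, and a lower member is named only where the two differ by more than 1.0 kcal/mol; either member's reaction energy is a difference between the separate, relaxed molecules of the two sides: right-hand side less left-hand side; the same structures, those optimised in the gas phase, are used in both media; the level B3LYP-D3(BJ)/def2-SVP and electronic energy are common to the four reaction energies. The trifluoromethyl member's reaction energy in the gas phase amounts to -34.3 kcal/mol, the methyl member's to -24.6 kcal/mol; the difference comes to 9.7 kcal/mol, and the lower value belongs to the trifluoromethyl member. Taken in a conductor-like polarizable continuum model of acetonitrile, the reaction energy is -32.6 kcal/mol in the trifluoromethyl member's case and -21.1 kcal/mol in the methyl member's; the two differ by 11.5 kcal/mol, with the trifluoromethyl member the lower. Subtracting the trifluoromethyl member's reaction energy from the methyl member's gives the energy of a formal exchange: the methyl member's reaction forwards, the trifluoromethyl member's backwards. Between the gas phase and the conductor-like model of acetonitrile the shifts in reaction energy are +1.7 kcal/mol for the trifluoromethyl member, +3.5 kcal/mol for the methyl member; that takes the difference from +9.7 kcal/mol to +11.5 kcal/mol: a change of 1.8 kcal/mol. In this class, where 479 pairs of 470 reactions are counted, this change of medium shifts a reaction energy by 2.1 kcal/mol and the difference within a pair by 0.6 kcal/mol, median sizes; in eight pairs out of ten the difference changes by at most 1.3 kcal/mol; 337 pairs can be ranked in the gas phase, and in the conductor-like model of acetonitrile the ranking is unchanged in 318, reversed in 1 and lost, as too close, in 18; that count includes this pair. Given a further pair from this class, no correction is applied: the difference in the gas phase is taken over in the conductor-like model of acetonitrile, and eight times out of ten that misses by 1.3 kcal/mol or less; in 318 of the 337 ranked pairs the lower member stays the same; one reaction energy alone shifts by 2.1 kcal/mol in the median, at least double the 0.6 kcal/mol of a difference; whether the continuum model is right in itself, these counts do not say. In this pair the difference changes by 1.8 kcal/mol, outside the rule's 1.3 kcal/mol; in the gas phase as in the conductor-like model of acetonitrile, the lower reaction energy belongs to the trifluoromethyl member.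

How often such an estimate holds was counted on some computed cases of the class; for further cases it may hold less often.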